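Look at what sits on the reacting atoms in `C[NH:9][CH:6](C)[CH3:7].[H]/[N:1]=[N:2]/N>>C/[N:9]=[CH:6]\C.N[N:2]([NH2:1])[CH3:7]`. In the amine, N9 carries a methyl group and the hydrogen H9. Its neighbour C6 carries a hydrogen and two methyl groups, and C7 is the carbon of one of those methyl groups. In the partner, N1 carries a hydrogen, while N2, doubly bonded to N1, carries an amino group.

What has to change? Compare the two sides and you can see it. The H9-N9 bond breaks and the N1-H9 bond forms, so H9 passes from nitrogen to nitrogen. The C7-C6 bond breaks and the C7-N2 bond forms, so a methyl group passes from carbon to nitrogen. C6-N9 rises to a double bond, and N2-N1 drops to a single bond. At the saddle point, the reacting atoms form a ring of six atoms: N1, N2, C7, C6, N9 and H9.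

That saddle point and the minima on both sides were optimised at B3LYP-D3(BJ)/def2-SVP, in the gas phase. The levels B3LYP/def2-SVP and ωB97M-V/def2-TZVP are single points on those structures. So what do you want to ask? Which way does the barrier shift at each of these levels, and by how much? And how high is it at each?

A word on the counting: barriers are counted from the separated molecules; unless something else is named they are given in electronic energy, in the gas phase, at B3LYP-D3(BJ)/def2-SVP.

Start with the level that keeps the same basis set in its name: set against B3LYP-D3(BJ)/def2-SVP, B3LYP/def2-SVP//B3LYP-D3(BJ)/def2-SVP raises the barrier, counted from the separated molecules, by 7.0 kcal/mol, both in electronic energy in the gas phase. Next comes the level with another functional and another basis set in its name: set against B3LYP-D3(BJ)/def2-SVP, ωB97M-V/def2-TZVP//B3LYP-D3(BJ)/def2-SVP raises the barrier, counted from the separated molecules, by 14.9 kcal/mol, both in electronic energy in the gas phase.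

And the barriers themselves? Keeping the structures of the saddle point and of the minima on both sides as B3LYP-D3(BJ)/def2-SVP gave them, the barrier in electronic energy above the separated molecules in the gas phase is 74.4 kcal/mol at B3LYP-D3(BJ)/def2-SVP, 81.4 kcal/mol at B3LYP/def2-SVP and 89.3 kcal/mol at ωB97M-V/def2-TZVP.

Now turn to the two sides of the reaction, with no saddle point involved. For the level of the structures, the calculation has a 20.0 kcal/mol reaction energy in electronic energy between the separate, relaxed molecules of the two sides at B3LYP-D3(BJ)/def2-SVP in the gas phase. Beside it stands a 19.3 kcal/mol reaction energy in electronic energy between the separate, relaxed molecules of the two sides at B3LYP/def2-SVP//B3LYP-D3(BJ)/def2-SVP in the gas phase. The third entry is a 20.2 kcal/mol reaction energy in electronic energy between the separate, relaxed molecules of the two sides at ωB97M-V/def2-TZVP//B3LYP-D3(BJ)/def2-SVP in the gas phase.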